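A: The bonds to make and break in `CCC(=O)[CH:9](C(=O)CC)[CH2:5][S@:3](C)=[O:8]>>CCC(=O)[C:9](C(=O)CC)=[CH2:5].C[S:3][OH:8]` are these: H9-O8 forms, and H9-C9 and C5-S3 break.

B: Read the atoms off the drawing for me.

A: C9 carries H9, C5 and two carbonyl carbons, each of those with an ethyl group. C5 is a methylene carbon joined to S3. S3 carries a methyl group and O8. S3 and O8 stay joined, drawn double on the left and single on the right.

B: On the right, then, the former H9 is bonded to O8, and S3 has left C5 with its methyl group and O8, as `CSO`.

A: The carbon part remains as `[CH2:5]=[C:9](C(=O)CC)C(=O)CC`. There C9-C5 rises to a double bond. As drawn, from left to right, this step is a sulfoxide syn elimination.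

B: Let us walk the path from the reactant end. What conventions do we use?

A: What follows is electronic energy at B3LYP-D3(BJ)/def2-SVP in the gas phase, with each barrier counted from the minimum at the reactant end of the path, wherever nothing else is named. Bond orders are Wiberg bond orders in the IAO basis.

B: Take H9 with its two neighbours, C9 and O8, and then C5-S3. Where do those atoms stand at the opening of the stretch?

A: 1% into the stretch of the path in which the bonds change, the electronic energy at B3LYP-D3(BJ)/def2-SVP in the gas phase stands at 2.0 kcal/mol above the minimum at the reactant end of the path; H9-O8 is 1.84 Å long (bond order 0.10), H9-C9 is 1.13 Å long (0.78), C5-S3 is 1.90 Å long (0.83).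

B: Where does the transition state lie?

A: The transition state comes at 42% of the stretch of the path in which the bonds change.

B: How high is that point?

A: The climb to it comes out as a barrier of 10.0 kcal/mol above the minimum at the reactant end of the path, in electronic energy at B3LYP-D3(BJ)/def2-SVP in the gas phase. Beside that stands a barrier of 17.1 kcal/mol above the minimum at the reactant end of the path, in electronic energy at ωB97M-V/def2-TZVP//B3LYP-D3(BJ)/def2-SVP in the gas phase.

B: How far have the three bonds come in bond order at that point?

A: The three forming and breaking bonds have made 41% of their change in bond order at the transition state, on average: by that measure (under 40% early, over 60% late) it is central; where it lies on the way, in per cent of the stretch, is another measure.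

B: Do the bonds change together or one after the other?

A: Along the path H9-C9 and H9-O8 change together, and along the path C5-S3 lags behind H9-C9. Along the path the bonds change in one stage.

B: By what share of the stretch has each of H9-C9 and C5-S3 made half of its change?

A: H9-C9 has made half of its change by 40% of the stretch of the path in which the bonds change, and C5-S3 has made half of its change by 66% of that stretch.

B: What do H9-O8, H9-C9 and C5-S3 show near the close of the stretch?

A: 97% into the stretch of the path in which the bonds change, the electronic energy at B3LYP-D3(BJ)/def2-SVP in the gas phase stands at 1.7 kcal/mol above the minimum at the reactant end of the path; H9-O8 is 0.99 Å long (bond order 0.81), H9-C9 is 2.02 Å long (0.05), C5-S3 is 2.65 Å long (0.21). The whole step comes with a reaction energy of 0.8 kcal/mol between the minima at the two ends of the path, in electronic energy at B3LYP-D3(BJ)/def2-SVP in the gas phase. Oxidised sulfur needs a larger basis than def2-SVP. This step's reaction energy is better taken from ωB97M-V/def2-TZVP, which on the same geometries gives +12.4 kcal/mol.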